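Fluoroketene `O=[C:1]=[CH:2]F` carries one fluorine atom and one hydrogen atom on its end carbon C2. Next to C2 stands the central carbon C1, which has a double bond to C2 and a double bond to a terminal oxygen atom. In butanal `CCC[CH:9]=[O:8]`, the carbonyl carbon C9 has a double bond to O8 and also bears one hydrogen atom and a straight propyl group. O8 carries no substituent. The fluorine atom is thus attached directly to one reacting carbon, and the propyl group directly to another. Both reactants are drawn without formal charges.

The two molecules combine as C2-C9 forms and C1-O8 forms, while C2-C1 drops to a single bond and C9-O8 drops to a single bond. Every atom of both reactants stays in the product.

The product `CCC[C@H:9]1[C@H:2](F)[C:1](=O)[O:8]1` is a cyclic ester built on a four-membered ring of three carbon atoms and one oxygen atom. Around this ring, C1 is bound to O8, O8 to C9, C9 to C2, and C2 back to C1. C1 keeps the terminal oxygen atom of the ketene, now as the carbonyl oxygen outside the ring, and O8 becomes the ring oxygen. C2 keeps its fluorine and hydrogen atoms and stands between C1 and C9. C9 keeps its hydrogen atom and propyl group and stands between C2 and O8. The fluorine atom and the propyl group therefore end up on neighbouring ring carbons. C2 and C9 each carry four different groups in the product, and the drawn structure specifies the configuration at both.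

36 reactions that we have computed ourselves make up a card of this reaction's class: each, as drawn, a [2+2] cycloaddition of a ketene with a carbonyl compound to a beta-lactone, each with a path that joins its two ends; all of them pair a monosubstituted ketene with an aliphatic aldehyde, and vary in the group on the ketene's end carbon and in the group that bears the formyl group. At ωB97M-V/def2-TZVP//B3LYP-D3(BJ)/def2-SVP in the gas phase, all energies are electronic; a barrier counts from the separated molecules. On the card the middle eight tenths of the barriers run from 11.7 kcal/mol to 22.3 kcal/mol, around a median of 17.1 kcal/mol. As an estimate for a member left out, the median of the others has a mean absolute error of 3.3 kcal/mol; for 44% of the members it lies within two kcal/mol. The card's estimate for this reaction, made without it, comes to 17.2 kcal/mol. Calculated, the barrier is 12.0 kcal/mol. Among the card's barriers this one lies inside the span that holds eight of ten. The estimate missed by 5.2 kcal/mol, too high; that is larger than the card's mean error of 3.3 kcal/mol. At the saddle point, for C2-C9 the card's middle eight tenths run from 2.17 Å to 2.48 Å, the card's estimate is 2.29 Å, the calculated length 2.48 Å; for C1-O8 the card's middle eight tenths run from 1.66 Å to 1.99 Å, the card's estimate is 1.88 Å, the calculated length 1.75 Å. The saddle point is early, judged by how far the bond changes have come.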